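Which groups sit at the reacting atoms? The drawing answers first: `Cl[C:9]1=[CH:7]C[CH:4]=[CH:1]1.FC(F)C[CH:8]=[O:2]>>FC(F)C[C@H:8]1[C@@H:4]2C[C@@H:7]([C:9](Cl)=[CH:1]2)[O:2]1`. Chlorine sits on C9, next to C7, one end of the diene. C4, the other end, bears a hydrogen. The diene lies in a five-membered ring. On the aldehyde side, C8 bears a hydrogen and a methylene that leads on to the difluoromethyl group, and O2 is the carbonyl oxygen.

As drawn, from left to right, this step is a hetero-Diels-Alder reaction of a diene with a heterodienophile.

Two bonds must form, C4-C8 and C7-O2. C8-O2 drops to a single bond, C4-C1 and C9-C7 drop to single bonds, and C1-C9 rises to a double bond. At the transition state the reacting atoms form a ring of six atoms, on an endo path.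

How hard should that be? The forecaster judged the aldehyde a poor two-atom partner. It reasoned that fluorines one carbon removed would polarize the carbonyl group only weakly. The chlorine should reduce the diene's reactivity a little. The forecaster thought the preorganized ring would keep the cost moderate.

In what kind of energy is a barrier counted, and from where? The setting, unless another is named: electronic energy, ωB97M-V/def2-TZVP//B3LYP-D3(BJ)/def2-SVP, the gas phase, with a barrier measured from the separated molecules. The saddle point then stands at a barrier of 19.6 kcal/mol in electronic energy above the separated molecules at ωB97M-V/def2-TZVP//B3LYP-D3(BJ)/def2-SVP in the gas phase. As for the height of that saddle point, the blind forecast of 27.0 kcal/mol for the barrier in electronic energy above the separated molecules at ωB97M-V/def2-TZVP//B3LYP-D3(BJ)/def2-SVP in the gas phase was 7.4 kcal/mol too high.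

Does a bare electronic energy describe vibrating molecules? Zero-point energy brings a barrier of 21.9 kcal/mol in electronic energy with zero-point energy above the separated molecules at ωB97M-V/def2-TZVP//B3LYP-D3(BJ)/def2-SVP in the gas phase. The next kind gives a barrier of 21.1 kcal/mol in enthalpy above the separated molecules at ωB97M-V/def2-TZVP//B3LYP-D3(BJ)/def2-SVP in the gas phase. What happens once entropy enters? The calculation arrives at a barrier of 35.1 kcal/mol in free energy (harmonic, 1 atm) above the separated molecules at ωB97M-V/def2-TZVP//B3LYP-D3(BJ)/def2-SVP in the gas phase.

Can soft vibrations be trusted as harmonic? The treatment after Grimme gives each vibration an entropy between that of a harmonic oscillator and that of a free rotor, closer to the rotor the softer the vibration, while zero-point energy and enthalpy stay harmonic. It yields a barrier of 35.8 kcal/mol in free energy (low modes after Grimme, 1 atm) above the separated molecules at ωB97M-V/def2-TZVP//B3LYP-D3(BJ)/def2-SVP in the gas phase.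

And the standard state? Changing it brings a barrier of 33.2 kcal/mol in free energy (harmonic, 1 M) above the separated molecules at ωB97M-V/def2-TZVP//B3LYP-D3(BJ)/def2-SVP in the gas phase. With the Grimme treatment the figure is a barrier of 33.9 kcal/mol in free energy (low modes after Grimme, 1 M) above the separated molecules at ωB97M-V/def2-TZVP//B3LYP-D3(BJ)/def2-SVP in the gas phase.

Must the count begin at the separated molecules? The two partners also form a complex, and from that zero the calculation reports a barrier of 25.9 kcal/mol in electronic energy above the complex of the two partners at ωB97M-V/def2-TZVP//B3LYP-D3(BJ)/def2-SVP in the gas phase. Enthalpy from the complex shows a barrier of 26.0 kcal/mol in enthalpy above the complex of the two partners at ωB97M-V/def2-TZVP//B3LYP-D3(BJ)/def2-SVP in the gas phase. Free energy from the complex shows a barrier of 30.0 kcal/mol in free energy (harmonic, 1 atm) above the complex of the two partners at ωB97M-V/def2-TZVP//B3LYP-D3(BJ)/def2-SVP in the gas phase.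

How far apart do the two zeros lie at the level of the geometries? Counted from the complex of the two partners the barrier in electronic energy at B3LYP-D3(BJ)/def2-SVP in the gas phase is 8.8 kcal/mol higher than counted from the separated molecules. Keep basis-set superposition in mind: with a double-zeta basis, partners that sit close use each other's basis functions, so the complex and the saddle point both come out a few kcal/mol too low relative to the separated molecules.

Where does the step lead? The forecaster reasoned that a strong carbonyl pi bond would be traded for a carbon-oxygen sigma bond. It expected a moderate release of energy, with no particular help from the chlorine on the double bond.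

The path closes with a reaction energy that comes to -3.8 kcal/mol in electronic energy between the minima at the two ends of the path at B3LYP-D3(BJ)/def2-SVP in the gas phase. The same two ends show a reaction energy that comes to -8.2 kcal/mol in electronic energy between the minima at the two ends of the path at ωB97M-V/def2-TZVP//B3LYP-D3(BJ)/def2-SVP in the gas phase. The separate molecules show a reaction energy that comes to -14.5 kcal/mol in electronic energy between the separate, relaxed molecules of the two sides at ωB97M-V/def2-TZVP//B3LYP-D3(BJ)/def2-SVP in the gas phase. The blind forecast of -12.0 kcal/mol for the reaction energy in electronic energy between the separate, relaxed molecules of the two sides at ωB97M-V/def2-TZVP//B3LYP-D3(BJ)/def2-SVP in the gas phase was 2.5 kcal/mol too high.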